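On seeing `FC(F)(F)[C:9]([CH:2]=[CH2:3])=[CH2:4].COC(=O)[C:6](Cl)=[CH2:7]>>COC(=O)[C@@:6]1(Cl)[CH2:3][CH:2]=[C:9](C(F)(F)F)[CH2:4][CH2:7]1`, the forecaster thought first of the contrast between C6 and C7. The step drawn here, read from left to right, is a Diels-Alder reaction. Partner A is `[CH2:3]=[CH:2][C:9](=[CH2:4])C(F)(F)F`, which bears C2, C3, C4 and C9, and partner B is `[CH2:7]=[C:6](Cl)C(=O)OC`, which bears C6 and C7. C6 bears the chlorine and the ester group, C7 is a bare methylene end, and C9 bears the trifluoromethyl group. Two bonds must form, C3-C6 and C4-C7, and a ring of six atoms closes. That ring runs through C2, C3, C6, C7, C4 and C9, and its one double bond lies between C2 and C9. C3-C2, C9-C4 and C6-C7 drop to single bonds, and C2-C9 rises to a double bond.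

The forecaster reasoned that the trifluoromethyl group would lower the electron density of partner A. A weaker pairing with partner B should then mean a raised barrier. The forecaster argued that the bond to the unsubstituted C7 should form ahead of the bond to the substituted C6. C3-C6 was expected to be the longer forming bond at the transition state, and C4-C7 was expected to be the shorter. The forecaster judged that both distances would remain beyond the product bond length and that both pi systems would stay largely intact. It concluded that the transition state should be early.

The calculation follows the endo path, on which the ester carbonyl group is s-cis to the C6-C7 double bond and the reacting atoms form a ring of six atoms. The path has a single stage. At the substituted end of partner B, the optimised structure has C3-C6 measuring 2.56 Å at the transition state, and the forecast of 2.42 Å for C3-C6 turned out 0.14 Å too short, which counts as a hit. At the methylene end it has C4-C7 measuring 2.05 Å. The forecast of 2.18 Å for C4-C7 turned out 0.13 Å too long, which counts as a hit. Next come C3-C6 measuring 1.53 Å at the product end of the path and C4-C7 measuring 1.53 Å.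

A second measure of progress comes from the electrons shared between the atoms. The bond orders are of Wiberg's kind, in the IAO basis and the charges are IAO charges, at B3LYP-D3(BJ)/def2-SVP. The saddle point carries a bond order of 0.22 for C3-C6 at the transition state and a bond order of 0.46 for C4-C7. The drawn double bonds stand there with a bond order of 1.60 for C3-C2, a bond order of 1.42 for C9-C4 and a bond order of 1.45 for C6-C7. The central bond of partner A shows a bond order of 1.31 for C2-C9. Expressed as progress, C3-C6 has made 22% of its change in bond order, and C4-C7 has made 46% of its change in bond order. On average the two forming bonds stand at 34% of their change in bond order, and the blind forecast that the transition state would be early holds: the transition state is early.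

The orbitals of the separate partners come next. Partner A has the HOMO of partner A at -7.2 eV at B3LYP-D3(BJ)/def2-SVP and the LUMO of partner A at -1.6 eV at B3LYP-D3(BJ)/def2-SVP. Partner B has the HOMO of partner B at -7.4 eV at B3LYP-D3(BJ)/def2-SVP and the LUMO of partner B at -1.6 eV at B3LYP-D3(BJ)/def2-SVP. The gap from the HOMO of partner B to the LUMO of partner A at B3LYP-D3(BJ)/def2-SVP, 5.8 eV, is larger than the gap from the HOMO of partner A to the LUMO of partner B at B3LYP-D3(BJ)/def2-SVP, 5.5 eV.

The energetic side remains. The setting, unless another is named: electronic energy, PBE0-D3(BJ)/def2-SVP//B3LYP-D3(BJ)/def2-SVP, the gas phase, with a barrier measured from the separated molecules. The partners pay for their new shapes, and the electronic distortion energy of partner A at B3LYP-D3(BJ)/def2-SVP in the gas phase, 17.7 kcal/mol, is larger than that of partner B, 9.1 kcal/mol. The 17.7 kcal/mol of electronic energy to distort partner A, the 9.1 kcal/mol of electronic energy to distort partner B and the electronic interaction energy of -18.9 kcal/mol between them add up to the barrier of 7.9 kcal/mol in electronic energy above the separated molecules at B3LYP-D3(BJ)/def2-SVP in the gas phase. Continuum media enter next. At B3LYP-D3(BJ)/def2-SVP, in electronic energy, the SMD (solvation model based on density) continuum model of toluene in place of the gas phase moves the barrier, counted from the separated molecules, by 0.3 kcal/mol: the two values count as about the same. At B3LYP-D3(BJ)/def2-SVP, in electronic energy, the SMD (solvation model based on density) continuum model of acetonitrile in place of the gas phase lowers the barrier, counted from the separated molecules, by 1.1 kcal/mol. The height of the barrier is the remaining question. One set of structures, the saddle point and the minima on both sides as optimised at B3LYP-D3(BJ)/def2-SVP, gives a barrier in electronic energy above the separated molecules in the gas phase of 7.9 kcal/mol at B3LYP-D3(BJ)/def2-SVP, 18.5 kcal/mol at B3LYP/6-31G(d), 15.6 kcal/mol at M06-2X/def2-TZVP, 15.0 kcal/mol at ωB97X-D/6-311+G(d,p) and 6.3 kcal/mol at PBE0-D3(BJ)/def2-SVP. The blind forecast of 21.5 kcal/mol for the barrier in electronic energy above the separated molecules at PBE0-D3(BJ)/def2-SVP//B3LYP-D3(BJ)/def2-SVP in the gas phase turned out 15.2 kcal/mol too high.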